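Let us start with the bonds. In `[H]/N=[CH:3]\C.N[NH:1]N>>[H]/N=[C:3](\C)[N:1](N)N.[H][H]` four of them change. C3-H3 breaks on the imine carbon of `[H]/N=[CH:3]\C`, and N1-H1 breaks on the middle nitrogen of `N[NH:1]N`. In the same step C3-N1 forms, which joins the two molecules into `[H]/N=[C:3](\C)[N:1](N)N`, and H3-H1 forms, which gives `[H][H]`.

What do you see when you trace these atoms round? C3 holds H3, H3 reaches for H1, H1 sits on N1, and N1 reaches for C3. At the saddle point the reacting atoms form a ring of four atoms. Note what stays as drawn: the methyl group on C3, the carbon-nitrogen double bond, and the two amino groups on N1.

Now you need an energy, and an energy needs a convention. Here, the level is B3LYP-D3(BJ)/def2-SVP in the gas phase and the energies are given in electronic energy, unless something else is named; a barrier is counted from the separated molecules. The saddle point and the minima on both sides were optimised at that level; every other level named below is a single point on those structures.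

Two questions are open. How high is the climb to this four-membered arrangement? And how does the answer depend on the level you ask? On the first question, keeping the structures of the saddle point and of the minima on both sides as B3LYP-D3(BJ)/def2-SVP gave them, the barrier in electronic energy above the separated molecules in the gas phase is 54.5 kcal/mol at B3LYP-D3(BJ)/def2-SVP, 63.4 kcal/mol at M06-2X/def2-TZVP and 62.2 kcal/mol at ωB97M-V/def2-TZVP.

What about the two sides of the equation? You trade two bonds for two bonds, and the structures alone give you no sign for that balance. At the geometry's own level the computed result is a -7.1 kcal/mol reaction energy in electronic energy between the separate, relaxed molecules of the two sides at B3LYP-D3(BJ)/def2-SVP in the gas phase. The next level yields a -3.4 kcal/mol reaction energy in electronic energy between the separate, relaxed molecules of the two sides at M06-2X/def2-TZVP//B3LYP-D3(BJ)/def2-SVP in the gas phase. The third level comes out with a -2.2 kcal/mol reaction energy in electronic energy between the separate, relaxed molecules of the two sides at ωB97M-V/def2-TZVP//B3LYP-D3(BJ)/def2-SVP in the gas phase.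

Now set the barriers against the geometry's own level, in the same order. For the one, in electronic energy in the gas phase, the change from B3LYP-D3(BJ)/def2-SVP to M06-2X/def2-TZVP//B3LYP-D3(BJ)/def2-SVP raises the barrier, counted from the separated molecules, by 8.9 kcal/mol. For the other, in electronic energy in the gas phase, the change from B3LYP-D3(BJ)/def2-SVP to ωB97M-V/def2-TZVP//B3LYP-D3(BJ)/def2-SVP raises the barrier, counted from the separated molecules, by 7.7 kcal/mol.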